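`C[C:9]#[N+:4][CH2-:7].C[C:1](CC#N)=[CH2:5]>>C[C:9]1=[N:4][CH2:7][CH2:5][C@@:1]1(C)CC#N`

`C[C:9]#[N+:4][CH2-:7].C[C:1](C1CCC1)=[CH2:5]>>C[C:9]1=[N:4][CH2:7][CH2:5][C@@:1]1(C)C1CCC1`

As drawn, from left to right, either reaction is a 1,3-dipolar cycloaddition of a nitrile ylide to an alkene.

Single change between the two: the group on C1 of the alkene, cyanomethyl in the cyanomethyl member and cyclobutyl in the cyclobutyl member. The new bond C9-C1 forms at C1, so the varied group sits right on a reacting atom. The cyanomethyl group is a methylene carbon bearing a cyano group. The cyclobutyl group is a four-membered all-carbon ring. Everything else in the alkene is shared: C1 also carries a methyl group and is double-bonded to C5, a terminal methylene carbon. The ylide is the same molecule in both reactions. Its C9 bears a methyl group and is triple-bonded to N4, which has the formal plus charge; N4 is joined to C7, a methylene carbon with the formal minus charge. Two new bonds in each reaction: C9-C1 forms and C7-C5 forms. C1-C5 drops to a single bond. No bond is drawn as breaking outright, and the carbon-nitrogen triple bond of the ylide appears as a double bond in the product. Each product is a five-membered ring containing one nitrogen. Going round it: C9, N4, C7, C5, C1. C1 ends up as a ring carbon carrying the methyl group and the varied group.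

No structure is optimised anew for either level: the geometries are those of B3LYP-D3(BJ)/def2-SVP; the two barriers have the same kind of zero: the separated molecules; electronic energy and the gas phase apply to every barrier here; no lower barrier is named where the two lie within 1.0 kcal/mol.

The barriers at B3LYP/def2-SVP are 11.1 kcal/mol for the cyanomethyl member and 13.5 kcal/mol for the cyclobutyl member: the cyanomethyl member has the lower barrier, by 2.4 kcal/mol.

The cyanomethyl member's barrier stands at 2.5 kcal/mol and the cyclobutyl member's at 5.1 kcal/mol at B3LYP-D3(BJ)/def2-SVP, a gap of 2.6 kcal/mol with the cyanomethyl member as the lower.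

Going from B3LYP/def2-SVP to B3LYP-D3(BJ)/def2-SVP, the barrier of the cyanomethyl member moves by -8.6 kcal/mol, that of the cyclobutyl member by -8.4 kcal/mol; the gap, the cyclobutyl member's barrier less the cyanomethyl member's, goes from +2.4 kcal/mol to +2.6 kcal/mol: a move of 0.2 kcal/mol.

Among 84 counted pairs that 96 reactions of the class form, the same change of level moves a barrier by 6.9 kcal/mol in the median and a pair's gap by 0.5 kcal/mol, sizes without sign; eight of ten gaps move by 1.0 kcal/mol or less; taken over the 57 pairs whose gap is called at B3LYP/def2-SVP: the same order at B3LYP-D3(BJ)/def2-SVP in 50, the other order in none, too close to call in 7; the class's count takes in this pair too.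

When a further pair of the class is taken up, the gap at B3LYP-D3(BJ)/def2-SVP is usually found within 1.0 kcal/mol of the gap at B3LYP/def2-SVP; a single barrier is another matter: its median move, 6.9 kcal/mol, is at least twice the gap's, 0.5 kcal/mol; the 1.0 kcal/mol comes from the spread of the gaps' moves and says nothing of the error of either level.

Here the gap moves by 0.2 kcal/mol, which is within the allowance of 1.0 kcal/mol; and the order stands: the lower barrier is the cyanomethyl member's at B3LYP/def2-SVP and at B3LYP-D3(BJ)/def2-SVP.

How often such an estimate holds was counted on some computed cases of the class; for further cases it may hold less often.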